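In `CCC(=O)[N-:2][N+:8](C)=[CH2:1].c1coc([C:7]#[CH:9])n1>>CCC(=O)[N:2]1[N:8](C)[CH2:1][CH:9]=[C:7]1c1ncco1`, the methylene end C1 is double-bonded to N8, which carries a methyl group and a formal positive charge, while N2, with the formal negative charge, carries an acyl group. On the alkyne, C7 bears the oxazole ring and C9 bears a hydrogen. Two bonds form, C1-C9 and N2-C7. C1-N8 drops to a single bond, and the triple bond between C9 and C7 ends as the double bond of the new ring. The product, `CCC(=O)N1C(c2ncco2)=CCN1C`, is a five-membered ring holding both nitrogens of the azomethine imine.

The one change lies in the acyl group. In the ethyl member the carbonyl carbon carries an ethyl group, and in the methoxy member, `[CH2:1]=[N+:8](C)[N-:2]C(=O)OC`, it carries a methoxy group. N2 gains a bond; the carbonyl carbon is its neighbour, and the changed group sits on that neighbour, two bonds from N2.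

The forecaster reasoned that the carbonyl would draw electron density from N2 and stabilise the anionic nitrogen. It reasoned that an ethyl group would give nothing back to the carbonyl. It reasoned that the oxygen lone pair of a methoxy group would feed into the carbonyl and blunt that pull. The forecaster inferred that N2 would then be more electron-rich in the methoxy member. The forecaster judged that the electron-poor ring on the alkyne would make donation from the dipole into the alkyne the main interaction. A more electron-rich dipole should reach the transition state more easily, and the forecaster expected the methoxy member to have the lower barrier. The forecaster reasoned that the carbonyl would attenuate the effect, and it expected the carbonyl to limit the gap between the two barriers.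

Energies are given in electronic energy at ωB97M-V/def2-TZVP//B3LYP-D3(BJ)/def2-SVP in the gas phase and a barrier is counted from the separated molecules, unless something else is named. The blind forecast that the methoxy member would have the lower barrier holds: the barrier in electronic energy above the separated molecules at ωB97M-V/def2-TZVP//B3LYP-D3(BJ)/def2-SVP in the gas phase for the methoxy member, 4.3 kcal/mol, is lower than that for the ethyl member, 10.1 kcal/mol. For the size of the gap, the blind forecast of 1.0 kcal/mol for the gap by which the methoxy member would lie below the other, both barriers taken in electronic energy above the separated molecules at ωB97M-V/def2-TZVP//B3LYP-D3(BJ)/def2-SVP in the gas phase, came out 4.8 kcal/mol too small. Stated as a difference, the barrier in electronic energy above the separated molecules at ωB97M-V/def2-TZVP//B3LYP-D3(BJ)/def2-SVP in the gas phase of the ethyl member lies 5.8 kcal/mol above that of the methoxy member.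

The charges are IAO charges and the bond orders are of Wiberg's kind, in the IAO basis, at B3LYP-D3(BJ)/def2-SVP. On the path as a whole, the transition state is early in both members. The changed group stands on the N2 side of the azomethine imine. The bonds to ask about are N2-C7 and then C1-C9. At the transition state of the ethyl member, N2-C7 is less advanced than C1-C9, and at the transition state of the methoxy member, C1-C9 is further along than N2-C7. For the two saddle points set side by side, the two members are about the same in the mean share of their change in bond order that the two forming bonds have made, the charge on C1, the charge on N2, the charge on C9, the charge on C7 and the synchronicity, all at the transition state.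

Each path ends in its own ring, `CCC(=O)N1C(c2ncco2)=CCN1C` for the ethyl member and `COC(=O)N1C(c2ncco2)=CCN1C` for the methoxy member. Across the whole step, the reaction energy in electronic energy between the separate, relaxed molecules of the two sides at ωB97M-V/def2-TZVP//B3LYP-D3(BJ)/def2-SVP in the gas phase for the methoxy member, -68.3 kcal/mol, is lower than that for the ethyl member, -65.4 kcal/mol. Returning to the barriers with the functional and basis set of the geometries, the barrier in electronic energy above the separated molecules at B3LYP-D3(BJ)/def2-SVP in the gas phase for the methoxy member, -1.5 kcal/mol, is lower than that for the ethyl member, 4.0 kcal/mol.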